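`C[N:1]([Cl:8])[B-:9]1([c:2]2ccccc2)OCCO1`

On the left of the arrow stands one molecule, and its reacting atoms can be read straight off the drawing. The nitrogen N1 carries three groups: a methyl group, the chlorine Cl8 and the boron B9. B9 carries four: N1, two ring oxygens and the phenyl group, and it bears the formal negative charge. C2 is the ring atom of the phenyl group that is bonded to B9; the other five ring carbons carry no label. The ring on the boron has five atoms, two of them oxygen and two of them carbon. The phenyl group is the one carbon group on boron, and the methyl group is the one carbon group on nitrogen.

The step as drawn is `C[N:1]([Cl:8])[B-:9]1([c:2]2ccccc2)OCCO1>>C[N:1]([B:9]1OCCO1)[c:2]1ccccc1.[Cl-:8]`. On the right, N1 carries the methyl group, B9 and the phenyl group through C2. B9 now carries N1 and the two ring oxygens and bears no formal charge, and Cl8 stands alone as chloride. The drawing asks for three changes: C2-N1 forms, C2-B9 breaks and N1-Cl8 breaks. The bond between nitrogen and boron stands on both sides of the arrow, and so does the ring.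

As drawn, from left to right, this step is a shift of carbon from boron to nitrogen with loss of chloride.

The path needs a footing. Energies are given in electronic energy at B3LYP-D3(BJ)/ma-def2-SVP (with p functions on hydrogen) in a conductor-like polarizable continuum model of tetrahydrofuran and a barrier is counted from the minimum at the reactant end of the path, unless something else is named; the geometries were optimised in that medium too. The bond orders are of Wiberg's kind, in the IAO basis.

The three bonds to read at each point are C2-N1, C2-B9 and N1-Cl8. At 25% of the stretch of the path in which the bonds change, the electronic energy at B3LYP-D3(BJ)/ma-def2-SVP (with p functions on hydrogen) in a conductor-like polarizable continuum model of tetrahydrofuran is 10.4 kcal/mol above the minimum at the reactant end of the path, with C2-N1 at 2.23 Å (bond order 0.22), C2-B9 at 1.71 Å (0.67), N1-Cl8 at 2.35 Å (0.44).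

Where does the transition state lie? The transition state lies at 28% of the stretch of the path in which the bonds change.

How far have the three bonds changed there? At the transition state the three forming and breaking bonds stand, on average, at 35% of their change in bond order; under 40% counts as early and over 60% as late, so it is early; the per cent of the stretch measures something else, the place on the way.

And which has come further there, N1-Cl8 or C2-N1? At the transition state, C2-N1 is less advanced than N1-Cl8.

How high does the path stand at that transition state? The calculation gives a barrier that comes to 10.6 kcal/mol above the minimum at the reactant end of the path, in electronic energy at B3LYP-D3(BJ)/ma-def2-SVP (with p functions on hydrogen) in a conductor-like polarizable continuum model of tetrahydrofuran. Beside it stands a barrier that comes to 20.7 kcal/mol above the minimum at the reactant end of the path, in electronic energy at ωB97M-V/def2-TZVP//B3LYP-D3(BJ)/ma-def2-SVP (with p functions on hydrogen) in a conductor-like polarizable continuum model of tetrahydrofuran.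

Do N1-Cl8 and C2-N1 change together or one after the other? Along the path N1-Cl8 changes before C2-N1. N1-Cl8 is half changed at 24% of the stretch of the path in which the bonds change, and C2-N1 is half changed at 46% of that stretch. The path runs in one stage.

C2 is bonded to B9 on the left of the arrow and to N1 on the right, and Cl8 is lost from N1. These four atoms are the ones to look at next. At 51% of the stretch of the path in which the bonds change, the electronic energy at B3LYP-D3(BJ)/ma-def2-SVP (with p functions on hydrogen) in a conductor-like polarizable continuum model of tetrahydrofuran is 2.9 kcal/mol below the minimum at the reactant end of the path, with C2-N1 at 1.87 Å (bond order 0.66), C2-B9 at 1.91 Å (0.31), N1-Cl8 at 2.71 Å (0.05).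

At 51% of that stretch the path is not yet at its end: the energy there lies 72.6 kcal/mol above the minimum at the product end of the path. The calculation finds a reaction energy that comes to -75.5 kcal/mol between the minima at the two ends of the path, in electronic energy at B3LYP-D3(BJ)/ma-def2-SVP (with p functions on hydrogen) in a conductor-like polarizable continuum model of tetrahydrofuran. This step's reaction energy is better taken from ωB97M-V/def2-TZVP, which on the same geometries gives -66.0 kcal/mol.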